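`CC[C:8]#[N+:6][S-:2].CC(C)(C)[C:1]#[CH:5]`

Two bonds have to be made here, C8-C5 and S2-C1, and no bond has to be broken outright. Two others change on the way: C8-N6 and C5-C1 are both drawn as triple bonds at the start, and both stand inside the ring in the drawn product.

The reaction as drawn is `CC[C:8]#[N+:6][S-:2].CC(C)(C)[C:1]#[CH:5]>>CC[c:8]1[n:6][s:2][c:1](C(C)(C)C)[cH:5]1`.

As drawn, from left to right, this step is a 1,3-dipolar cycloaddition of a nitrile sulfide to an alkyne.

Take the two partners one at a time, the way you would look at them before ordering anything. In the nitrile sulfide, C8 carries the ethyl group and is joined to N6 by the triple bond. N6 holds the formal positive charge, and S2, bonded to N6, holds the formal negative charge. In the alkyne, C5 carries the lone hydrogen and C1 carries the tert-butyl group. Reading the labels across the arrow, C8 ends up joined to C5 and S2 ends up joined to C1, so the alkyne carbon with the hydrogen goes to the carbon with the ethyl group, and the alkyne carbon with the tert-butyl group goes to sulfur. The drawn product is a five-membered ring with sulfur and nitrogen as neighbours, an ethyl group on one ring carbon, a tert-butyl group on another, and the ring carbon with the hydrogen between those two. Both formal charges are gone in the drawing.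

Anyone planning this step wants a few plain answers. How high is the climb? Where on the path does its top lie? How much energy does the step give back? And do C8-C5 and S2-C1 change together or one after the other?

Two conventions come before any number. Unless something else is named, an energy here is an electronic energy at B3LYP-D3(BJ)/def2-SVP in the gas phase, and a barrier is counted from the complex of the two partners. Bond orders are Wiberg bond orders in the IAO basis and charges are IAO charges.

The thing to watch along the path is the pair of distances, C8 to C5 and S2 to C1, with their bond orders. At 18% of the stretch of the path in which the bonds change the electronic energy at B3LYP-D3(BJ)/def2-SVP in the gas phase is 12.9 kcal/mol above the complex of the two partners, with C8-C5 at 2.22 Å (bond order 0.25), S2-C1 at 3.01 Å (0.17). As for the top of the climb, the transition state comes at 18% of the stretch of the path in which the bonds change. Judged by how far the bond changes have come, the transition state is early. The climb comes out as a 12.9 kcal/mol barrier in electronic energy above the complex of the two partners at B3LYP-D3(BJ)/def2-SVP in the gas phase. Beside it stands a 16.6 kcal/mol barrier in electronic energy above the complex of the two partners at ωB97M-V/def2-TZVP//B3LYP-D3(BJ)/def2-SVP in the gas phase.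

Now move on past the top of the climb and read the same two distances and bond orders again. At 51% of the stretch of the path in which the bonds change the electronic energy at B3LYP-D3(BJ)/def2-SVP in the gas phase is 10.8 kcal/mol below the complex of the two partners, with C8-C5 at 1.63 Å (bond order 0.92), S2-C1 at 2.68 Å (0.63). At 51% of that stretch the path is not yet at its end: the energy there lies 62.9 kcal/mol above the minimum at the product end of the path. The calculation gives a reaction energy of -73.7 kcal/mol in electronic energy between the minima at the two ends of the path at B3LYP-D3(BJ)/def2-SVP in the gas phase.

And do the two new bonds change together or one after the other? Over the whole path, the path runs in one stage. C8-C5 reaches half of its change at 35% of the stretch of the path in which the bonds change, and S2-C1 reaches half of its change at 47% of that stretch.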